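`CC1(O)[CH2:3][CH:9]1[OH:2].[H]/[N:1]=[CH:4]\C`

C4-C3 forms, N1-H2 forms, C3-C9 breaks and O2-H2 breaks: those are the four bonds made and broken in `CC1(O)[CH2:3][CH:9]1[OH:2].[H]/[N:1]=[CH:4]\C>>CC(O)([CH2:3][CH:4](C)[NH2:1])[CH:9]=[O:2]`. A class means here the same pattern of bonds that form, break or change their order, between the same elements; its members are steps of two public data sets, computed anew.

What are you looking at on the left? One molecule, `CC1(O)[CH2:3][CH:9]1[OH:2]`, is a cyclopropane with hydroxyl groups on two neighbouring ring carbons. Its three ring carbons are C3, C9 and an unlabelled carbon that carries a methyl group and one of the hydroxyl groups. C3 is a plain methylene group. C9 carries one hydrogen and the other hydroxyl group, whose oxygen is O2 and whose hydrogen is H2. The other molecule, `[H]/[N:1]=[CH:4]\C`, is an imine. N1 carries one hydrogen and is double-bonded to C4, and C4 carries one hydrogen and a methyl group.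

Where do the four bonds lie? C3-C9 is one of the ring bonds, the one between the methylene carbon and the carbon that bears O2. O2-H2 is the hydroxyl bond on that same carbon. The two new bonds reach the imine at both of its ends: C4-C3 forms at its carbon, N1-H2 forms at its nitrogen. How many atoms take part? At the saddle point the reacting atoms form a ring of six atoms: C3, C4, N1, H2, O2 and C9. The unlabelled carbon, with its methyl and hydroxyl groups, keeps C3 and C9 as neighbours.

And the product, `C[CH:4]([NH2:1])[CH2:3]C(C)(O)[CH:9]=[O:2]`? The three-membered ring is gone and the chain is open. C9-O2 rises to a double bond, and C9 is now an aldehyde carbon. C4-N1 drops to a single bond, and N1 is now an amino group on C4, which is linked to the methylene carbon C3.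

Gas phase, electronic energies, barriers from the separated molecules; the geometries come from B3LYP-D3(BJ)/def2-SVP. 21.7 kcal/mol at B3LYP/def2-SVP, 15.7 kcal/mol at B3LYP-D3(BJ)/def2-SVP: this step's barrier moves by -6.0 kcal/mol between the two. Eight of ten of the 130 steps of its class computed alike show a move between -8.1 kcal/mol and -5.5 kcal/mol, with a median of -6.7 kcal/mol: this step lies inside that span. The barrier at B3LYP/def2-SVP with the class's median added came within 1.4 kcal/mol of the barrier at B3LYP-D3(BJ)/def2-SVP in eight of ten or more of these steps: allow for as much on a next step of the class. This step's own sum, 15.0 kcal/mol, misses its barrier at B3LYP-D3(BJ)/def2-SVP by 0.7 kcal/mol: within the allowance; without the median added the miss is 6.0 kcal/mol; this step is itself among the 130 steps counted.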